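`[N-:3]=[N+:4]=[O:2].CC(=O)[C:1]1=[CH:6]CCCC1`

You have an acetyl group directly on C1, one carbon of the ring double bond, and a single hydrogen on C6, the other carbon of that double bond: `[N-:3]=[N+:4]=[O:2].CC(=O)[C:1]1=[CH:6]CCCC1>>CC(=O)[C@:1]12CCCC[C@H:6]1[O:2][N:4]=[N:3]2`. As drawn, from left to right, this step is a 1,3-dipolar cycloaddition of nitrous oxide to an alkene. What are the two molecules? The alkene `CC(=O)[C:1]1=[CH:6]CCCC1` is a six-membered carbon ring with one double bond, between C1 and C6, and four methylene groups complete the ring. C1 carries the acetyl group through its carbonyl carbon, so the ketone stands right beside the double bond. C6 carries its hydrogen and a ring methylene group. Nitrous oxide, `[N-:3]=[N+:4]=[O:2]`, is a chain of three atoms, N3, N4 and O2, with N4 in the middle, a formal positive charge on N4 and a formal negative charge on N3. Which atoms of the chain meet which carbons? O2 and N3 are its two ends, and each takes one carbon. O2-C6 forms at the carbon that bears the hydrogen, and N3-C1 forms at the carbon that bears the acetyl group. What becomes of the double bonds? O2-N4 drops to a single bond, and C6-C1 drops to a single bond. N3 and N4 are joined by a double bond on both sides of the arrow as drawn. And what is new in the product, `CC(=O)[C@:1]12CCCC[C@H:6]1[O:2][N:4]=[N:3]2`? The formal charges of the chain are gone, and a five-membered ring of C1, C6, O2, N4 and N3 is fused to the carbon ring along C6-C1. C1 now bears N3 beside its acetyl group, and C6 bears O2 beside its hydrogen. Both barriers are electronic energies in the gas phase, counted from the separated molecules, on geometries from B3LYP-D3(BJ)/def2-SVP. This step's barrier reads 33.7 kcal/mol at M06-2X/def2-TZVP and 30.1 kcal/mol at ωB97M-V/def2-TZVP, a move by -3.6 kcal/mol. In its class, 75 steps computed alike, the same change comes to -3.1 kcal/mol in the median and to between -3.5 kcal/mol and -2.7 kcal/mol in eight of ten: this step lies under the lower end of that span. For a next step of this class computed alike: add the class's median to the barrier at M06-2X/def2-TZVP and allow for 0.4 kcal/mol: in eight of ten or more of these steps the sum lay that near the barrier at ωB97M-V/def2-TZVP. On this step itself 33.7 kcal/mol with the median added gives 30.6 kcal/mol, 0.5 kcal/mol from the 30.1 kcal/mol at ωB97M-V/def2-TZVP: outside that allowance; taken as it is, the barrier at M06-2X/def2-TZVP misses that at ωB97M-V/def2-TZVP by 3.6 kcal/mol; this step is one of the 75 steps counted.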